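What happens, bond by bond, in `COC[C:5]#[N+:1][N-:2]C.c1csc([CH:4]=[O:6])c1>>COC[C:5]1=[N:1][N:2](C)[C@H:4](c2cccs2)[O:6]1`?

Start with the bonds. C5-O6 forms and N2-C4 forms, and these two new bonds tie the two molecules into a ring of five atoms in the product. O6-C4 drops to a single bond. C5-N1 is drawn triple on the left and double on the right. As drawn, from left to right, this step is a 1,3-dipolar cycloaddition of a nitrile imine to a carbonyl group.

Next, look at what sits around the reacting atoms. Partner A is `C[N-:2][N+:1]#[C:5]COC`, which bears N1, N2 and C5, and partner B is `[O:6]=[CH:4]c1cccs1`, which bears C4 and O6. In partner A, C5 carries a methoxymethyl group, N2 carries a methyl group, and the drawing puts a formal positive charge on N1 and a formal negative charge on N2. In partner B, C4 carries one hydrogen and a thiophene ring, and O6 carries nothing further.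

Several things are still open. How long are the new bonds when the system passes the transition state? How far has each come? Which partner hands electrons to which? How high is the climb, and where does the step end?

Take the geometry. The reacting atoms form a ring of five atoms at the transition state, with lengths of 2.10 Å for C5-O6 and 2.12 Å for N2-C4 at the transition state. The product has C5-O6 at 1.37 Å at the product end of the path and N2-C4 at 1.47 Å.

Now for the progress of the bonds. Charges are IAO charges and bond orders are Wiberg bond orders in the IAO basis, at B3LYP-D3(BJ)/def2-SVP. By that measure, C5-O6 has made 24% of its change in bond order at the transition state, and N2-C4 has made 32% of its change in bond order. Of the bonds already present in the reactants, the transition state has a bond order of 2.08 for C5-N1, a bond order of 1.54 for O6-C4 and a bond order of 1.39 for N2-N1. In the calculation, on average the two forming bonds stand at 28% of their change in bond order, and this is an early transition state. The pair of new bonds shows a synchronicity of 0.85 at the transition state, and the path runs in one stage.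

Turn to the direction of the electrons. Partner A has given up 0.19 e of charge at the transition state, and partner B has taken up 0.19 e of charge at the transition state. On N2, the calculation has -0.29 e on N2 at the reactant end of the path and -0.21 e on N2 at the transition state. On C5, it has -0.06 e on C5 at the reactant end of the path and 0.11 e on C5 at the transition state. The frontier orbitals speak to the same question: the gap from the HOMO of partner B to the LUMO of partner A at B3LYP-D3(BJ)/def2-SVP, 6.6 eV, is larger than the gap from the HOMO of partner A to the LUMO of partner B at B3LYP-D3(BJ)/def2-SVP, 3.9 eV.

That leaves the energy. Unless the sentence names something else, read every energy as electronic energy at ωB97M-V/def2-TZVP on geometries from B3LYP-D3(BJ)/def2-SVP in the gas phase and every barrier as measured from the separated molecules. The climb to the transition state comes out as a barrier of 5.3 kcal/mol above the separated molecules, in electronic energy at ωB97M-V/def2-TZVP//B3LYP-D3(BJ)/def2-SVP in the gas phase. Where does the step end? The two sides of the drawn reaction are separated by a reaction energy of -55.2 kcal/mol between the separate, relaxed molecules of the two sides, in electronic energy at ωB97M-V/def2-TZVP//B3LYP-D3(BJ)/def2-SVP in the gas phase.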